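Begin with what holds on both sides of the step: every bond at the start is still there at the end, and the drawing stays as it was. What moves, then? In each the step is a turn around the bond between two aromatic rings, through the plane. Take `C1C(=O)c2c([s:4][c:3](-[c:7]3[n:2]([CH2:6]CCC)c(S)n[n:1]3)[c:5]2CC1)SC`, compound P. Its triazole ring has a butyl chain on N2 and a sulfanyl group on the carbon between the ring's other nitrogens and N2. Through C7-C3 it joins a thiophene ring that carries a methylthio group and shares an edge with a cyclohexanone ring. Now take `C[CH:13]([n:11]1[c:10](-[c:15]2[c:8]([CH2:14]Oc3c(cc(OC(F)F)nc3)C=O)ccc[n:9]2)[cH:12]cn1)C`, compound Q. Its pyrazole ring has an isopropyl group on N11 and joins a pyridine ring through C10-C15. From C8 of that pyridine, C14 leads through an oxygen to a further pyridine ring, which carries a difluoromethoxy group and an aldehyde group.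

What is alike at the moving part? Each axis runs from an azole ring, with an alkyl group on a nitrogen at the axis, to another aromatic ring. What differs? The azole is a triazole in compound P and a pyrazole in compound Q, and the partner is a thiophene in the former and a pyridine in the latter. Behind both geometries and energies stands the neural network potential OrbMol v2.

Your habit with any such axis is to name the atoms beside it, then pair them across the bond. Around C7-C3 of compound P, C5 belongs to a fused ring, S4 is bare, N2 bears a methylene carbon and N1 is bare. How do they pair? Going through the plane brings N2 of compound P past S4 and N1 past C5. How far does the axis turn? At the transition state the twist of one ring against the other of compound P comes to 5°; it is about 50° at the start and about 45° at the end. Where N2 of compound P passes S4, H6···S4 closes to 2.54 Å at the saddle. Numbers mean gas-phase electronic energy, measured from the starting form. Crossing the plane costs a barrier of 1.6 kcal/mol for compound P. One starting conformer of each molecule was followed. The end minus the start of compound P is 0.2 kcal/mol, too little to call one the lower. The potential stands in for ωB97M-V in def2-TZVPD.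

Now repeat the habit on the other drawing. Of the four atoms beside the axis of compound Q, N11 bears a branched alkyl carbon, C12 bears a hydrogen, C8 bears a methylene carbon and N9 is bare. How do they pair here? In the flat form of compound Q N11 lines up with N9, and C12 with C8. What does the turn look like along the way? At the start the twist of one ring against the other of compound Q is about 55°, at the transition state 7°, at the end about 70°. Does anything else stir? A turn about C8-C14 of compound Q comes with the motion. On the edge where N11 of compound Q faces N9, the closest contact at the saddle point is H13···N9 at 2.23 Å. The crossing here takes a barrier of 8.1 kcal/mol for compound Q. Each molecule has one computed saddle point here, and more may exist. The second minimum of compound Q sits 2.7 kcal/mol above the first. From compound P to compound Q the barrier goes up by 6.5 kcal/mol. What does that gap tell you about the axis by itself? These are different molecules, so a gap in barrier need not come from the axis alone.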